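`[CH:2]#[N+:1][O-:9].N#CC[N:4]=[CH2:3]>>N#CC[N:4]1[CH:2]=[N:1][O:9][CH2:3]1`

`Cl[C:2]#[N+:1][O-:9].N#CC[N:4]=[CH2:3]>>N#CC[N:4]1[C:2](Cl)=[N:1][O:9][CH2:3]1`

As drawn, from left to right, either reaction is a 1,3-dipolar cycloaddition of a nitrile oxide to an imine.

The single change between the two: the group on C2 of the nitrile oxide, a hydrogen atom in the hydrogen member and a chlorine atom in the chloro member. That group sits directly on a reacting atom, and C2 gains a bond. Apart from it, the nitrile oxide is the same chain in both, C2 triply bonded to N1 and N1 singly bonded to O9, with N1 formally positive and O9 formally negative. The partner is also the same imine: a terminal methylene carbon, C3, double-bonded to N4, which carries a cyanomethyl group. In both members, C2-N4 forms and O9-C3 forms, and no bond breaks as drawn. C2-N1 drops to a double bond and N4-C3 drops to a single bond. Each product is an uncharged five-membered ring of N4, C2, N1, O9 and C3, with the hydrogen or chlorine still on C2 and the cyanomethyl group still on N4.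

Both members' barriers are counted from the separated molecules; two barriers that lie 1.0 kcal/mol or less apart count as too close to call; the energies at both levels rest on the geometries optimised at B3LYP-D3(BJ)/def2-SVP; the kind of energy and the medium stay the same throughout: electronic energy, in the gas phase.

The barriers at B3LYP-D3(BJ)/def2-SVP are 8.4 kcal/mol for the hydrogen member and 4.8 kcal/mol for the chloro member; the chloro member's is the lower by 3.6 kcal/mol.

The hydrogen member's barrier stands at 10.4 kcal/mol and the chloro member's at 7.6 kcal/mol at B3LYP-D3(BJ)/def2-TZVP; between the two lies a gap of 2.8 kcal/mol, the chloro member being the lower.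

The change from B3LYP-D3(BJ)/def2-SVP to B3LYP-D3(BJ)/def2-TZVP moves the hydrogen member's barrier by +2.0 kcal/mol and the chloro member's by +2.8 kcal/mol: the gap (the chloro member's barrier less the hydrogen member's) goes from -3.6 kcal/mol to -2.8 kcal/mol and so moves by 0.8 kcal/mol.

Taking the counted pairs of the class together, 70 pairs of 61 reactions, the median size of a barrier's move is 3.1 kcal/mol, that of a gap's move 0.6 kcal/mol; 1.1 kcal/mol or less holds for eight of ten gaps; among the 59 pairs with a called gap at B3LYP-D3(BJ)/def2-SVP the order is the same at B3LYP-D3(BJ)/def2-TZVP for 51, the other way round for none and too close to call for 8; the count holds this pair too.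

Where a further pair of the class comes in, the gap at B3LYP-D3(BJ)/def2-TZVP is usually found within 1.1 kcal/mol of the gap at B3LYP-D3(BJ)/def2-SVP; a barrier by itself moves by 3.1 kcal/mol in the median, at least twice as far as a gap (0.6 kcal/mol); how true either level is lies outside these numbers.

This pair's own move of the gap, 0.8 kcal/mol, lies within the 1.1 kcal/mol of eight in ten; the chloro member has the lower barrier at B3LYP-D3(BJ)/def2-SVP and at B3LYP-D3(BJ)/def2-TZVP alike: the order holds.

How often such an estimate holds was counted on some computed cases of the class; for further cases it may hold less often.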